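Look at the reaction as drawn: `[BH3-:6][NH3+:8].C[C:7](C)=[N:9]c1ccc(Br)cc1>>[BH2:6][NH2:8].C[CH:7](C)[NH:9]c1ccc(Br)cc1`. What sits on the reacting atoms? On the left stands ammonia borane, with boron B6 joined directly to nitrogen N8. B6 carries three hydrogens, one of them named H6, and N8 carries three hydrogens, one of them named H8. As drawn, B6 bears a formal minus charge and N8 a formal plus charge. The partner is an imine. C7 carries two methyl groups and no hydrogen, and it is doubly bonded to N9. N9 carries a para-bromophenyl group and no hydrogen. So you have two hydrogens on one molecule, and two atoms on the other with a double bond between them and no hydrogen on either. Where does each hydrogen end up? Read the right-hand side. The amine there has the former H6 on C7 and the former H8 on N9. So H6 travels from boron to carbon, and H8 travels from one nitrogen to the other. In bonds: B6-H6 breaks and H6-C7 forms, H8-N8 breaks and H8-N9 forms, and C7-N9 drops to a single bond. That makes two bonds that form and two that break. What is left of the first molecule? An aminoborane, with two hydrogens on B6, two on N8, and no formal charge on either atom. Does the bromine take part? As drawn, no bond to it changes, and none to the methyl groups or inside the ring. All of this is written as one step, with one saddle point between the two partners and the two products. How high is that saddle point, and how far does its height differ from one setting to the next?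

Energies are electronic, at B3LYP-D3(BJ)/def2-SVP; the barrier is counted from the complex of the two partners; each number in a solvent rests on single points at the gas-phase geometries and is set against the gas phase; 0.5 kcal/mol or less counts as about the same. The calculation gives a barrier of 19.5 kcal/mol in the gas phase for this step. The conductor-like model raises the barrier by 4.4 kcal/mol in acetonitrile and raises it by 2.5 kcal/mol in toluene. SMD raises the barrier by 5.5 kcal/mol in acetonitrile and raises it by 2.9 kcal/mol in toluene. Between the conductor-like model and SMD the barrier differs most for acetonitrile: by 1.1 kcal/mol, SMD's being the higher.

Charges are IAO charges. The named atoms are boron B6 and nitrogen N8 of ammonia borane with their hydrogens H6 and H8, and carbon C7 and nitrogen N9 of the imine; B6-H6 and H8-N8 break, H6-C7 and H8-N9 form, and C7-N9 drops to a single bond. At the transition state the named atoms bear about as much charge, signs aside, as at the reactant end of the path. Of every 100 steps computed alike whose named atoms bear about as much charge, signs aside, at the transition state, acetonitrile in the conductor-like model lowers the barrier in 46, leaves it about the same in 36 and raises it in 18: this step is one of the 18 with the higher barrier; in SMD acetonitrile raises this step's barrier.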